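`[N-:6]=[N+:5]=[O:4].C/[CH:8]=[CH:3]/CC#N>>C[C@@H:8]1[O:4][N:5]=[N:6][C@H:3]1CC#N`

`[N-:6]=[N+:5]=[O:4].C/[CH:8]=[CH:3]/C1CCCC1>>C[C@@H:8]1[O:4][N:5]=[N:6][C@H:3]1C1CCCC1`

One class holds both reactions shown: taken from left to right as drawn, either one is a 1,3-dipolar cycloaddition of nitrous oxide to an alkene.

The single change between the two structures is the group on C3: the cyanomethyl member carries a cyanomethyl group there, the cyclopentyl member a cyclopentyl group. The left-hand side of each reaction holds two separate molecules: nitrous oxide, with N5 between N6 and O4, and an open-chain alkene with its double bond between C8 and C3. The right-hand side of each holds one molecule, built around a five-membered ring of C8, O4, N5, N6 and C3. For both reactions the account of bonds is the same. O4-C8 and N6-C3 are the new bonds, present on the right-hand side and absent on the left. C8-C3 drops to a single bond, and O4-N5 drops to a single bond. The formal charges drawn on N5 and N6 are gone on the right-hand side. The changed group sits directly on C3, an atom whose bonds change, on both sides of each reaction. In the cyanomethyl member, C3 bears a methylene carbon, and the cyano group stands on that carbon. In the cyclopentyl member, C3 is bonded to a carbon of the five-membered carbon ring.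

Either member's reaction energy is a difference between the separate, relaxed molecules of the two sides: right-hand side less left-hand side; two reaction energies within 1.0 kcal/mol of each other are too close to call; otherwise the more negative one is named as the lower; structures are not part of the comparison: reactants and products are those optimised at B3LYP-D3(BJ)/def2-SVP for both levels; gas phase and electronic energy are common to the four reaction energies.

The reaction energies at B3LYP/def2-SVP are -3.4 kcal/mol (the cyanomethyl member) and -4.6 kcal/mol (the cyclopentyl member): a difference of 1.2 kcal/mol, and the cyclopentyl member lies lower.

At B3LYP-D3(BJ)/def2-SVP the cyanomethyl member shows a reaction energy of -8.0 kcal/mol, the cyclopentyl member one of -10.0 kcal/mol: a difference of 2.0 kcal/mol, and the cyclopentyl member lies lower.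

Subtracting the cyanomethyl member's reaction energy from the cyclopentyl member's gives the energy of a formal exchange: the cyclopentyl member's reaction forwards, the cyanomethyl member's backwards.

The step from B3LYP/def2-SVP to B3LYP-D3(BJ)/def2-SVP changes the reaction energy of the cyanomethyl member by -4.6 kcal/mol and that of the cyclopentyl member by -5.4 kcal/mol; the difference reads -1.2 kcal/mol at B3LYP/def2-SVP and -2.0 kcal/mol at B3LYP-D3(BJ)/def2-SVP and so changes by 0.8 kcal/mol.

The count for this class covers 245 pairs built from 216 reactions: a reaction energy shifts by 4.9 kcal/mol in the median, a difference by 0.5 kcal/mol (sizes only); eight in ten differences change by 0.9 kcal/mol at most; a lower member is named at B3LYP/def2-SVP in 181 pairs; at B3LYP-D3(BJ)/def2-SVP that member stays lower in 165, gives way in none, and the call is too close in 16; the pairs counted for the class include this pair.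

Given a further pair from this class, no correction is applied: the difference at B3LYP/def2-SVP is taken over at B3LYP-D3(BJ)/def2-SVP, and eight times out of ten that misses by 0.9 kcal/mol or less; the ranking is kept in 165 of 181 ranked pairs; one reaction energy alone shifts by 4.9 kcal/mol in the median, at least double the 0.5 kcal/mol of a difference; what is measured is the change of level, not the error of either level.

For this pair the rule is off by 0.8 kcal/mol, a miss within the 0.9 kcal/mol that covers eight pairs in ten; and the cyclopentyl member keeps the lower reaction energy from B3LYP/def2-SVP to B3LYP-D3(BJ)/def2-SVP.

How often such an estimate holds was counted on some computed cases of the class; for further cases it may hold less often.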